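The groups at the reacting atoms can be read off the step as drawn, `CC(C)(C)/[CH:1]=[CH:3]/C(=[OH+])/[CH:8]=[CH:7]/C>>CC(C)(C)[C@H:1]1[C@H:7](C)[CH+:8]C(O)=[CH:3]1`. C1 bears a tert-butyl group and one hydrogen, and C7 bears a methyl group and one hydrogen. C3 and C8 each bear a single hydrogen, and each is attached to the unlabelled central carbon, which carries the protonated carbonyl oxygen. As drawn, from left to right, this step is a Nazarov cyclisation.

The reactant `C/[CH:7]=[CH:8]/C(=[OH+])/[CH:3]=[CH:1]/C(C)(C)C` is a protonated ketone: its oxygen bears a hydrogen and the formal positive charge. An open chain of five carbon atoms runs through it, from C1 through C3, the central carbon and C8 to C7. The bonds C3-C1 and C7-C8 are drawn as double bonds, one on each side of the central carbon. The tert-butyl group stands at one end of this chain and the methyl group at the other, so the two chain ends are the two substituted carbons.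

In this step one bond forms: C7-C1, the new bond between those chain ends. C7-C8 drops to a single bond. C3-C1 drops to a single bond. The drawn list of changes contains no bond that breaks.

The product `C[C@@H:7]1[CH+:8]C(O)=[CH:3][C@H:1]1C(C)(C)C` holds a five-membered ring made of carbon atoms alone. Going round that ring, one meets C1, C7, C8, the central carbon and C3. The central carbon now carries a hydroxyl group and is drawn with a double bond to C3. The formal positive charge is drawn on C8, which keeps its one hydrogen and stands next to the hydroxyl-bearing carbon. C1 and C7 are now ring carbons with four single bonds each, and both are drawn as stereocentres. C1 keeps its tert-butyl group and C7 its methyl group, so these two groups stand on neighbouring ring atoms. C3 stays bonded to C1 and to the central carbon, and its one hydrogen remains in place.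

At B3LYP-D3(BJ)/def2-SVP in the gas phase: electronic energies, counted from the minimum at the reactant end of the path; a bond's progress is the share made of its change in Wiberg bond order between the path's two ends. 23.2 kcal/mol up to the saddle point, +11.2 kcal/mol from end to end of the path. The saddle point in numbers: C7-C1 1.98 Å (bond order 0.51). 50%: so far the forming bond has come at the saddle point; over 139 steps of the class, computed alike, the median is 41%, and the middle eight tenths run from 33% to 51%: this step lies at the upper edge of that span, within a point of its end. These steps split at their median reaction energy, -5.5 kcal/mol: the half with the lower reaction energies has its saddle points at a median of 36%, the other half at 46%: in this class the bonds have come less far at the saddle points of the steps with the lower reaction energies; this step is of the half with the higher reaction energies. Taken class by class, 159 classes computed alike: the classes' saddle points lie at a median of 26% in the third with the most downhill median reaction energies (-108.0 kcal/mol to -34.6 kcal/mol), 39% in the middle third, 51% in the third at the uphill end (-9.5 kcal/mol to +38.3 kcal/mol); this step's class, at -5.5 kcal/mol, belongs to the last third; for related steps textbooks know this direction, the more downhill the earlier the saddle point, as the Hammond postulate. On a next step of this step's class allow for 10 points to either side of the class's median: eight of ten or more of its steps lie within that; less far the lower that next step's reaction energy.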